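Let us begin with what the forecaster could see: the two structures, the bonds that change, the level, the medium and what was asked. It could see no number of the calculation. So we draw both molecules on the board, as it had them. Partner A is `[CH2:6]=[N+:1](C)[CH-:9]N`, which bears N1, C6 and C9, and partner B is `C[CH3:2]`, which bears C2 and H2. In partner A, N1 carries a methyl group and is drawn with a double bond to C6, and C9 carries an amino group and the formal negative charge. Two bonds form, C9-H2 and C6-C2, and one breaks, C2-H2. The reacting atoms make a ring of five atoms.

The forecaster reasoned that the difficulty would lie entirely with partner B. It reasoned that a primary alkane carbon-hydrogen bond had no polarisation and no adjacent pi system to help. The forecaster thought that the amino group on C9 would make that carbon a better hydrogen acceptor. The forecaster concluded that cleaving the alkane bond should still govern the barrier above the complex. The forecaster expected a clearly exothermic step, and it reasoned that this would pull the transition state away from the product side. It argued that the hard cleavage should push toward substantial progress in the hydrogen transfer. The forecaster concluded that the transition state would be central. It expected the hydrogen to sit partly transferred between C2 and C9. It expected C6-C2 to be still long since carbon-carbon bond formation should trail the hydrogen shift.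

Now we turn to the calculation. Before any height goes on the board we fix the convention: barriers are counted from the complex of the two partners; unless something else is named they are given in electronic energy, in the gas phase, at ωB97M-V/def2-TZVP//B3LYP-D3(BJ)/def2-SVP. We take the climb apart with the partners in their transition-state shapes: the 23.5 kcal/mol of electronic energy to distort partner A, the 43.1 kcal/mol of electronic energy to distort partner B and the electronic interaction energy of -33.2 kcal/mol between them add up to the barrier of 33.4 kcal/mol in electronic energy above the separated molecules at B3LYP-D3(BJ)/def2-SVP in the gas phase. The figure to write beside the complex is a barrier of 39.7 kcal/mol in electronic energy above the complex of the two partners at ωB97M-V/def2-TZVP//B3LYP-D3(BJ)/def2-SVP in the gas phase. The blind forecast of 39.0 kcal/mol for the barrier in electronic energy above the complex of the two partners at ωB97M-V/def2-TZVP//B3LYP-D3(BJ)/def2-SVP in the gas phase was 0.7 kcal/mol too low, which counts as a hit.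

Next we look at the frontier orbitals of the two partners. The gap from the HOMO of partner A to the LUMO of partner B at B3LYP-D3(BJ)/def2-SVP, 5.9 eV, is smaller than the gap from the HOMO of partner B to the LUMO of partner A at B3LYP-D3(BJ)/def2-SVP, 9.4 eV.

Then the transition state itself, which carries a single imaginary frequency of 1115i cm-1. Which bonds stretch in that motion? Of the stretching of the three forming and breaking bonds in the imaginary mode, C2-H2 makes up 59%. Of the stretching of the three forming and breaking bonds in the imaginary mode, C9-H2 makes up 41%. Of the stretching of the three forming and breaking bonds in the imaginary mode, C6-C2 makes up 0%.

We go through the lengths one bond at a time. At the reactant end H2 sits on C2, with C2-H2 at 1.10 Å at the reactant end of the path, and the transition state has C2-H2 at 1.53 Å at the transition state. On the receiving carbon, the amine has C9-H2 at 1.11 Å at the product end of the path, and the transition state has C9-H2 at 1.29 Å at the transition state. The forecast of 1.45 Å for C9-H2 was 0.16 Å too long.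

Then the new carbon-carbon bond: the amine has C6-C2 at 1.54 Å at the product end of the path, and the transition state has C6-C2 at 2.67 Å at the transition state. The forecast of 2.25 Å for C6-C2 was 0.42 Å too short.

One more convention goes on the board: by bond order is meant the Wiberg bond order in the IAO basis, by charge the IAO charge, at B3LYP-D3(BJ)/def2-SVP. In these terms the transition state has C9-H2 with a bond order of 0.57 at the transition state, C6-C2 with a bond order of 0.36 and C2-H2 with a bond order of 0.38. Inside partner A we see C9-N1 with a bond order of 1.04 and C6-N1 with a bond order of 1.38.

How far has each bond come? C9-H2 stands at 61% of its change in bond order. C2-H2 stands at 60% of its change in bond order. C6-C2 stands at 35% of its change in bond order. Across the three bonds we write down a synchronicity of 0.84 at the transition state. Where on the path does that put us? The three forming and breaking bonds have made 52% of their change in bond order on average at the transition state. The blind forecast that the transition state would be central holds: the transition state is central.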